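In `C[Si](C)(C)[C:10]1=[CH:4][CH:3]=[CH:11][CH2:1][CH2:6]1.Cl[C:12]#[CH:8]>>C[Si](C)(C)[c:10]1[cH:4][cH:3][cH:11][cH:1][cH:6]1.Cl[CH:12]=[CH2:8]`, a trimethylsilyl group sits on the ring carbon C10, right next to C6, and a chlorine atom sits on the alkyne carbon C12. The other alkyne carbon, C8, carries one hydrogen. C1 and C6 are adjacent ring carbons, and each carries two hydrogens. As drawn, from left to right, this step is a transfer of two hydrogens from a cyclohexadiene to an alkyne, drawn as one step.

Which molecules stand on each side? On the left are a six-membered ring with two conjugated double bonds, one between C10 and C4 and one between C3 and C11, and chloroethyne. On the right are trimethylsilylbenzene and chloroethene.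

Which bonds to hydrogen change? H1 passes from C1 to C8, and H6 passes from C6 to C12. H1-C1 and C6-H6 break; H1-C8 and H6-C12 form.

What becomes of the carbon skeletons? C8-C12 is triple on the left and double on the right, where C12 bears chlorine and the former H6, and C8 bears the former H1 and its own hydrogen. C1-C6, C1-C11, C6-C10 and C4-C3 are drawn single on the left and gain double-bond character in the benzene ring. C10-C4 and C3-C11 are drawn double on the left and are bonds of that benzene ring on the right.

Electronic energies in the gas phase are used throughout; each reaction energy is taken between the separate, relaxed molecules of the two sides; the two levels differ in how the energy is computed, not in the structures: the geometries are those of B3LYP-D3(BJ)/def2-SVP. This step's reaction energy is -60.1 kcal/mol at B3LYP-D3(BJ)/def2-SVP and -56.1 kcal/mol at ωB97M-V/def2-TZVP: a shift of +4.0 kcal/mol. Among the 46 steps counted for this class, the shift has its median at +4.2 kcal/mol; +3.3 kcal/mol to +5.3 kcal/mol holds eight of ten; this step, one of those counted, lies inside that span. As to a further step of the class, its reaction energy at B3LYP-D3(BJ)/def2-SVP plus 4.2 kcal/mol stands for the one at ωB97M-V/def2-TZVP; 1.1 kcal/mol is the margin, that span's farthest reach from its median; it is the shift's spread that the margin measures: how near either level comes to the true value is another matter. For this step the rule yields -60.1 kcal/mol plus 4.2 kcal/mol, that is -55.9 kcal/mol; at ωB97M-V/def2-TZVP the calculation gives -56.1 kcal/mol, 0.2 kcal/mol away, inside the margin; without the median shift the two values lie 4.0 kcal/mol apart.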